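Which bonds change in `COC(=O)[N:4]=[N+:1]=[N-:8].N#CC[CH:6]=[CH2:2]>>COC(=O)[N:4]1[N:1]=[N:8][C@H:6](CC#N)[CH2:2]1`, and how high is the climb?

Let us start with the drawing. N4 carries the ester group and stands at one end of a chain of three nitrogens. N1 sits in the middle of that chain with the formal positive charge, and N8 at the far end has the formal negative charge and carries no group at all. On the other side, C2 is a methylene end with hydrogens alone on it, while C6 carries the cyanomethyl group, which places the cyano group one carbon removed from C6. Partner A is `COC(=O)[N:4]=[N+:1]=[N-:8]`, which bears N1, N4 and N8, and partner B is `[CH2:2]=[CH:6]CC#N`, which bears C2 and C6.

As drawn, from left to right, this step is a 1,3-dipolar cycloaddition of an azide to an alkene.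

Two bonds form, N4-C2 and N8-C6, and a ring of five atoms closes in the product. C2-C6 drops to a single bond. N4-N1 drops to a single bond as well.

Before any calculation, what could be said from these structures alone? The forecaster reasoned that the ester group on N4 would lower the acceptor orbital of partner A. It reasoned that the donor orbital of partner B would feed into that acceptor orbital, with the strongest pairing between C2 and N4, but this mistook N4 for the end where the acceptor orbital is larger, which in an azide is the unsubstituted end, here N8. The forecaster argued that N8 would have to approach C6 past the cyanomethyl group. It concluded that N4-C2 should be further along than N8-C6 at the transition state, and that N4-C2 should be the shorter bond. The forecaster thought that the step should not be fast, with help from the ester group but no strong donor on the alkene.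

Now to the calculation. The path runs in one stage, and the saddle point has a single imaginary frequency of 368i cm-1. The optimised structure there has lengths of 2.13 Å for N4-C2 and 2.17 Å for N8-C6 at the transition state. The forecast of 2.12 Å for N4-C2 turned out 0.01 Å too short, which counts as a hit. The forecast of 2.32 Å for N8-C6 turned out 0.15 Å too long, which counts as a hit.

How far have the bonds come at that point? A word on terms: by bond order is meant the Wiberg bond order in the IAO basis, by charge the IAO charge, at B3LYP-D3(BJ)/def2-SVP. The new bonds show N4-C2 with a bond order of 0.33 at the transition state and N8-C6 with a bond order of 0.35. On the old bonds, the same structure shows C2-C6 with a bond order of 1.56 and N4-N1 with a bond order of 1.37. On average the two forming bonds stand at 35% of their change in bond order, and the saddle point is early. The blind forecast that N4-C2 would be further along than N8-C6 at the transition state stays open: the calculation does not settle it.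

That brings us to the climb itself. For all the energies here, unless the sentence names something else, read every energy as enthalpy at ωB97M-V/def2-TZVP on geometries from B3LYP-D3(BJ)/def2-SVP in the gas phase and every barrier as measured from the separated molecules. The calculation gives a 20.9 kcal/mol barrier at ωB97M-V/def2-TZVP//B3LYP-D3(BJ)/def2-SVP in the gas phase, in enthalpy, above the separated molecules. The blind forecast of 21.0 kcal/mol for the barrier in enthalpy above the separated molecules at ωB97M-V/def2-TZVP//B3LYP-D3(BJ)/def2-SVP in the gas phase turned out 0.1 kcal/mol too high, which counts as a hit.

What does it cost, in electronic energy, to bend each partner into shape? The 22.8 kcal/mol of electronic energy to distort partner A, the 6.5 kcal/mol of electronic energy to distort partner B and the electronic interaction energy of -16.3 kcal/mol between them add up to the barrier of 13.0 kcal/mol in electronic energy above the separated molecules at B3LYP-D3(BJ)/def2-SVP in the gas phase.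

Where does the step end? The product comes with a reaction energy of -27.9 kcal/mol at ωB97M-V/def2-TZVP//B3LYP-D3(BJ)/def2-SVP in the gas phase, in enthalpy, between the separate, relaxed molecules of the two sides.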